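Two bonds are to be made in `[CH:4]#[N+:5][CH2-:3].CC(C)(C)[C:9]#[C:8]C>>CC(C)(C)[C:9]1=[C:8](C)[CH:4]=[N:5][CH2:3]1`, C4-C8 and C3-C9, and no bond is to be broken. One molecule is a chain of three heavy atoms. Its end atom C4 carries one hydrogen and a triple bond to N5, the central N5 carries the formal positive charge, and the other end atom C3 is a methylene carbon with the formal negative charge. N5 is bonded to C4 and C3 alone, and neither end of the chain carries any substituent other than hydrogen. The other molecule is an alkyne, with a triple bond between C8 and C9. C8 bears a methyl group. C9 bears a tert-butyl group, whose quaternary carbon is bonded directly to C9 and carries three methyl groups. At the alkyne, C8-C9 drops to a double bond. The product holds a new five-membered ring with one nitrogen atom and no formal charges. In this ring C4 keeps its hydrogen and is doubly bonded to N5, while C3 is a methylene carbon between N5 and C9.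

This reaction's class has a card (a summary in numbers, counted over reactions of one class), which rests on 30 reactions of our own computing; each is, as drawn, a 1,3-dipolar cycloaddition of a nitrile ylide to an alkyne; these reactions all pair a nitrile ylide with a disubstituted alkyne. The level is ωB97M-V/def2-TZVP//B3LYP-D3(BJ)/def2-SVP in the gas phase, the energies are electronic, and a barrier counts from the complex of the two partners. With 13.1 kcal/mol as their median, eight of ten of the card's barriers fall between 10.8 kcal/mol and 16.2 kcal/mol. The card's test on itself: each member is left out in turn and given the median of the others; the mean absolute error is 1.7 kcal/mol, and 70% of the estimates lie within two kcal/mol. For this reaction the estimate, the median of the other members, is 13.1 kcal/mol. This reaction's barrier from the calculation itself is 16.2 kcal/mol. This barrier lies at the upper edge of the span in which eight of ten of the card's barriers lie, within 0.1 kcal/mol of that end. The estimate came out 3.1 kcal/mol too low, a miss larger than the card's mean error of 1.7 kcal/mol. At the saddle point, in eight of ten of the card's reactions C4-C8 measures between 2.33 Å and 2.51 Å; the card's estimate is 2.45 Å, the calculated length 2.42 Å; in eight of ten of the card's reactions C3-C9 measures between 2.42 Å and 2.63 Å; the card's estimate is 2.49 Å, the calculated length 2.55 Å. Of the two forming bonds, estimate and calculation have the same one as the longer: C3-C9.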